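`Cl[C:2]#[N+:4][O-:7].COB(OC)[C:5]#[CH:6]>>COB(OC)[c:5]1[c:2](Cl)[n:4][o:7][cH:6]1`

`C[C:2]#[N+:4][O-:7].COB(OC)[C:5]#[CH:6]>>COB(OC)[c:5]1[c:2](C)[n:4][o:7][cH:6]1`

The pair shown is made of two reactions of a single class: each time, from left to right as drawn, a 1,3-dipolar cycloaddition of a nitrile oxide to an alkyne.

In both reactions the left-hand side holds the same alkyne, whose C5 bears a boron atom with two methoxy groups and whose C6 bears a hydrogen. Its partner on that side is a nitrile oxide, a chain C2, N4, O7 with a triple bond between C2 and N4, a formal positive charge on N4 and a formal negative charge on O7. In the chloro member C2 of this chain carries chlorine; in the methyl member it carries a methyl group. The right-hand side of each reaction is a single molecule, a five-membered ring that runs C2, N4, O7, C6, C5 and closes back on C2. Two bonds are new there: C2-C5 and O7-C6. The triple bond between C5 and C6 and the one between C2 and N4 are gone, each pair of atoms remaining neighbours in the ring, and the formal charges on N4 and O7 are gone as well. The one group changed from member to member is the substituent on C2, chlorine against methyl. On both sides of both reactions it sits on C2 itself, an atom whose bonds change: on the left beside the triple bond to N4, on the right on a ring atom that holds the new bond C2-C5.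

Either member's reaction energy is a difference between the separate, relaxed molecules of the two sides: right-hand side less left-hand side; what is compared throughout is the electronic reaction energy in the gas phase; a difference of 1.0 kcal/mol or less is too close to call; above that, the lower reaction energy is the more negative or less positive one; the same structures, those optimised at B3LYP-D3(BJ)/def2-SVP, are used at both levels.

At B3LYP-D3(BJ)/def2-SVP the reaction energy of the chloro member is -88.1 kcal/mol and that of the methyl member -78.2 kcal/mol: the chloro member is lower in reaction energy by 9.9 kcal/mol.

At B3LYP-D3(BJ)/def2-TZVP the chloro member shows a reaction energy of -82.2 kcal/mol, the methyl member one of -72.4 kcal/mol: a difference of 9.8 kcal/mol, and the chloro member lies lower.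

The methyl member's reaction energy less the chloro member's equals the energy of an exchange on paper, in which the methyl member's reaction runs forwards and the chloro member's backwards.

The shifts from B3LYP-D3(BJ)/def2-SVP to B3LYP-D3(BJ)/def2-TZVP are +5.9 kcal/mol (the chloro member) and +5.8 kcal/mol (the methyl member): the difference goes from +9.9 kcal/mol to +9.8 kcal/mol, a change of 0.1 kcal/mol.

In this class, where 245 pairs of 172 reactions are counted, the median shift of a reaction energy is 6.1 kcal/mol in size, the median change of a difference 0.4 kcal/mol; eight in ten differences change by 0.9 kcal/mol or less; a lower member can be named at B3LYP-D3(BJ)/def2-SVP in 156 pairs: at B3LYP-D3(BJ)/def2-TZVP the same member is lower in 144, the other in none, and the call is too close in 12; the pairs counted for the class include this pair.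

If a pair is a new one of this class, the difference at B3LYP-D3(BJ)/def2-SVP serves as the estimate at B3LYP-D3(BJ)/def2-TZVP, to within 0.9 kcal/mol eight times out of ten; in 144 of the 156 ranked pairs the lower member stays the same; a difference changes by 0.4 kcal/mol in the median, a reaction energy on its own shifts by 6.1 kcal/mol: at least twice as much; whether either level is right in itself, these counts do not say.

This pair's own difference changes by 0.1 kcal/mol between the two settings, within the rule's 0.9 kcal/mol; at B3LYP-D3(BJ)/def2-SVP as at B3LYP-D3(BJ)/def2-TZVP, the lower reaction energy belongs to the chloro member.

How often such an estimate holds was counted on some computed cases of the class; for further cases it may hold less often.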